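Notes to self on this step, read off the drawings. The two reactants are `C[C:5](O)=[O:1]` and `C#[C:3][CH:7](C)[NH2:4]`. C5 is the carboxyl carbon: it carries a methyl group, a hydroxyl group and the doubly bonded oxygen O1. C7 is the saturated carbon of the amine: it carries a methyl group, one hydrogen, the amino nitrogen N4 and the alkyne carbon C3. H4 is one of the hydrogens on N4. The products are `[H]/[N:4]=[CH:7]\C` and `C#[C:3][C:5](C)(O)[OH:1]`.

Bond bookkeeping. C3-C5 forms and H4-O1 forms. C7-C3 breaks and N4-H4 breaks. C7-N4 rises to a double bond, and C5-O1 drops to a single bond. The ethynyl group changes hands from C7 to C5, and the hydrogen changes hands from N4 to O1. At the transition state the reacting atoms form a ring of six atoms.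

What would one guess from the structures alone? The forecaster expected a high barrier because a strong bond at the alkyne carbon has to break. It reasoned that the carboxyl carbon should be a poor partner for attack and that the amine hydrogen should be only weakly acidic. The forecaster thought that the migrating carbon could tolerate anionic character, which should take something off the cost. The forecaster argued that hydrogen transfer between heteroatoms in a ring of this kind should run ahead of the heavy-atom changes. It reasoned that a hydrogen on O1 would prepare C5 for attack and would help C7 release its alkyne carbon. So H4 was expected to sit largely on O1, with C3-C5 expected to be clearly stretched. Of the two forming bonds, H4-O1 was expected to be the further along at the saddle point.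

Bond orders (Wiberg, IAO basis) and IAO charges are ours, at B3LYP-D3(BJ)/def2-SVP on the geometries of the RGD1 data set. The saddle point and the energies are that set's own: electronic energies at B3LYP-D3/TZVP in the gas phase, each side as the set optimised it, each molecule on its own. The set assigned the saddle point to this reaction with a trained classifier, and it reports no path followed from it at a DFT level.

How long are the four bonds in the ring? The optimised saddle point has 1.86 Å for C3-C5 and 1.52 Å for H4-O1 and 2.18 Å for C7-C3 and 1.07 Å for N4-H4 at the transition state. For the carbon-carbon contact, the forecast of 2.05 Å for C3-C5 came out 0.19 Å too long. The forecast of 1.10 Å for H4-O1 came out 0.42 Å too short.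

How far has each bond come? On the carbon side: C3-C5 has made 58% of its change in bond order, and C7-C3 has made 69% of its change in bond order. On the hydrogen side: H4-O1 has made 22% of its change in bond order, and N4-H4 has made 25% of its change in bond order. Setting the two forming bonds side by side: the blind forecast that H4-O1 would be further along than C3-C5 at the transition state does not hold: at the transition state, H4-O1 is less advanced than C3-C5. The two bonds that only change order show a C7-N4 bond order of 1.51 at the transition state and a C5-O1 bond order of 1.36. Overall, on average the four forming and breaking bonds stand at 43% of their change in bond order, and this is a central transition state.

Now the energies. The calculation finds a barrier of 49.4 kcal/mol above the separate reactants. As for the height, the blind forecast of 58.0 kcal/mol for the barrier came out 8.6 kcal/mol too high. The two sides differ by a reaction energy that comes to 26.3 kcal/mol. For the way back there is a 23.1 kcal/mol reverse barrier above the separate products. A second calculation, at the more reliable ωB97M-V/def2-TZVP//B3LYP-D3(BJ)/def2-SVP and with each molecule at its lowest located minimum, gives this step a forward barrier of 60.6 kcal/mol.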